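Trifluoromethyl member: `FC(F)(F)[C:3]#[CH:5].C[S:6][OH:9]>>C[S@@:6](/[CH:5]=[CH:3]/C(F)(F)F)=[O:9]`

3-cyanophenyl member: `N#Cc1cccc([C:3]#[CH:5])c1.C[S:6][OH:9]>>C[S@:6](/[CH:5]=[CH:3]/c1cccc(C#N)c1)=[O:9]`

Taken from left to right as drawn, each of the two reactions is a syn addition of a sulfenic acid to an alkyne over five centres, giving the vinyl sulfoxide.

Only the group on C3 changes between the two: a trifluoromethyl group in the trifluoromethyl member, a 3-cyanophenyl group in the 3-cyanophenyl member. Left-hand side, each member: two molecules. One is a terminal alkyne, C3 triple-bonded to C5, with C5 carrying a hydrogen of its own and C3 carrying the varied group. The other is the sulfenic acid, where S6 bears a methyl group and is bonded to O9, and O9 holds H9. Right-hand side, each member: one molecule, the vinyl sulfoxide, in which S6 bears the methyl group, O9 and C5. The bond changes are the same in both. New on the right are C3-H9 and C5-S6, so two bonds form. O9-H9 breaks. C3-C5 is drawn triple on the left and double on the right, and S6-O9 single on the left and double on the right. The varied group stays on C3 on both sides, directly on an atom whose bonds change. In the trifluoromethyl member, the group's carbon is bonded to C3 and carries the three fluorines. In the 3-cyanophenyl member, a ring carbon is bonded to C3, and the cyano group stands on the ring, meta to that carbon.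

Structures are not part of the comparison: reactants and products are those of B3LYP-D3(BJ)/def2-SVP, and so are the harmonic frequencies; two reaction energies within 1.0 kcal/mol of each other are too close to call; otherwise the more negative one is named as the lower; only the kind of energy changes; level and medium stay B3LYP-D3(BJ)/def2-SVP and the gas phase; right-hand side less left-hand side, taken between the separate, relaxed molecules of the two sides: that is either member's reaction energy; in the zero-point-corrected energy each molecule's electronic energy is raised by the zero-point energy of its harmonic vibrations.

For the reaction energy in electronic energy the calculation returns -32.3 kcal/mol for the trifluoromethyl member and -26.7 kcal/mol for the 3-cyanophenyl member, so that the trifluoromethyl member lies 5.6 kcal/mol lower.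

In the zero-point-corrected energy, -29.6 kcal/mol is computed as the reaction energy of the trifluoromethyl member, -23.9 kcal/mol as that of the 3-cyanophenyl member: a difference of 5.7 kcal/mol, and the trifluoromethyl member lies lower.

The 3-cyanophenyl member's reaction energy less the trifluoromethyl member's equals the energy of an exchange on paper, in which the 3-cyanophenyl member's reaction runs forwards and the trifluoromethyl member's backwards.

On going from electronic energy to the zero-point-corrected energy the reaction energy of the trifluoromethyl member shifts by +2.7 kcal/mol, the one of the 3-cyanophenyl member by +2.8 kcal/mol; the difference between the two changes by 0.1 kcal/mol, from +5.6 kcal/mol to +5.7 kcal/mol.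

For this class the count runs over 279 pairs, which draw on 200 reactions: 0.1 kcal/mol is the median size of a difference's change, 2.9 kcal/mol that of a reaction energy's shift; in eight pairs out of ten the change is 0.2 kcal/mol or less; for the 191 pairs that can be ranked in electronic energy, the ranking in the zero-point-corrected energy is the same in 188, reversed in none and too close to call in 3; the pairs counted for the class include this pair.

Given a further pair from this class, carry the difference in electronic energy over unchanged; eight times out of ten the difference in the zero-point-corrected energy lies within 0.2 kcal/mol of that; of the 191 ranked pairs the ranking survives in 188; for a single reaction energy the median shift is 2.9 kcal/mol: at least twice a difference's 0.1 kcal/mol; the 0.2 kcal/mol reflects how the differences scatter, not how accurate the harmonic treatment is.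

Carried over unchanged, this pair's difference would be off by 0.1 kcal/mol, within the 0.2 kcal/mol allowed; in electronic energy as in the zero-point-corrected energy, the lower reaction energy belongs to the trifluoromethyl member.

How often such an estimate holds was counted on some computed cases of the class; for further cases it may hold less often.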